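How high is the barrier of the step below, and which number deserves that name? In `C[C:9]([C-:7](C#N)[N+:8](c1ccccc1Cl)=[CH2:2])=[O:1]>>C[C:9]1=[C:7](C#N)[N:8](c2ccccc2Cl)[CH2:2][O:1]1`, C7 carries the formal negative charge and bears the cyano group and C9. C9 bears a methyl group and the carbonyl oxygen O1. N8, next to C7, carries the formal positive charge, bears the chlorophenyl ring and is double-bonded to the methylene end C2. The product holds a five-membered ring. The new bond is C2-O1, C9-O1 drops to a single bond, N8-C2 drops to a single bond, and C7-C9 rises to a double bond. The step drawn here, read from left to right, is a ring closure of an acyl azomethine ylide to a 4-oxazoline. How high does the saddle point stand, what becomes of that value from one kind of energy to the next, and from where is it counted?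

Unless something else is named, barriers are counted from the reactant at its lowest located minimum and given in electronic energy, in the gas phase, at ωB97M-V/def2-TZVP//B3LYP-D3(BJ)/def2-SVP. For this step the calculation finds a 5.8 kcal/mol barrier at ωB97M-V/def2-TZVP//B3LYP-D3(BJ)/def2-SVP in the gas phase, in electronic energy, above the reactant at its lowest located minimum. Zero-point energy comes next, with a 6.0 kcal/mol barrier at ωB97M-V/def2-TZVP//B3LYP-D3(BJ)/def2-SVP in the gas phase, in electronic energy with zero-point energy, above the reactant at its lowest located minimum. Enthalpy is the following kind, with a 5.5 kcal/mol barrier at ωB97M-V/def2-TZVP//B3LYP-D3(BJ)/def2-SVP in the gas phase, in enthalpy, above the reactant at its lowest located minimum. Going from electronic energy to enthalpy at B3LYP-D3(BJ)/def2-SVP in the gas phase moves the barrier, counted from the reactant at its lowest located minimum, by 0.3 kcal/mol: the two values count as about the same.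

The harmonic treatment brings a 6.9 kcal/mol barrier at ωB97M-V/def2-TZVP//B3LYP-D3(BJ)/def2-SVP in the gas phase, in free energy (harmonic, 1 atm), above the reactant at its lowest located minimum. Going from electronic energy to free energy (harmonic, 1 atm) at B3LYP-D3(BJ)/def2-SVP in the gas phase raises the barrier, counted from the reactant at its lowest located minimum, by 1.1 kcal/mol. The other standard state yields a 6.9 kcal/mol barrier at ωB97M-V/def2-TZVP//B3LYP-D3(BJ)/def2-SVP in the gas phase, in free energy (harmonic, 1 M), above the reactant at its lowest located minimum. Treating the low modes separately yields a 6.5 kcal/mol barrier at ωB97M-V/def2-TZVP//B3LYP-D3(BJ)/def2-SVP in the gas phase, in free energy (low modes after Grimme, 1 atm), above the reactant at its lowest located minimum. With the other standard state, that treatment gives a 6.5 kcal/mol barrier at ωB97M-V/def2-TZVP//B3LYP-D3(BJ)/def2-SVP in the gas phase, in free energy (low modes after Grimme, 1 M), above the reactant at its lowest located minimum. Going from electronic energy to free energy (low modes after Grimme, 1 M) at B3LYP-D3(BJ)/def2-SVP in the gas phase moves the barrier, counted from the reactant at its lowest located minimum, by 0.7 kcal/mol: the two values count as about the same.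

Where else can the count start? Each value so far is counted from the same zero. The path has a second zero at its reactant end, and there the step shows a 5.7 kcal/mol barrier at ωB97M-V/def2-TZVP//B3LYP-D3(BJ)/def2-SVP in the gas phase, in electronic energy, above the minimum at the reactant end of the path.

Where does the step lead? The step has a -9.2 kcal/mol reaction energy at B3LYP-D3(BJ)/def2-SVP in the gas phase, in electronic energy, between the minima at the two ends of the path. The step shows a -14.6 kcal/mol reaction energy at ωB97M-V/def2-TZVP//B3LYP-D3(BJ)/def2-SVP in the gas phase, in electronic energy, between the minima at the two ends of the path.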